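`[CH:1]#[N+:3][O-:5].FC(F)(F)[N:9]=[CH2:4]>>FC(F)(F)[N:9]1[CH:1]=[N:3][O:5][CH2:4]1`

`Cl[C:1]#[N+:3][O-:5].FC(F)(F)[N:9]=[CH2:4]>>FC(F)(F)[N:9]1[C:1](Cl)=[N:3][O:5][CH2:4]1`

As drawn, from left to right, either reaction is a 1,3-dipolar cycloaddition of a nitrile oxide to an imine.

The imine partner is the same molecule in both reactions: a carbon-nitrogen double bond, N9-C4, with a methylene end at C4 and a trifluoromethyl group on N9. The nitrile oxide in both is a chain of three atoms, C1, N3 and O5, with C1 triply bonded to N3, a formal positive charge on N3 and a formal negative charge on O5. Two bonds form: C1-N9 joins the nitrile carbon to the imine nitrogen, and O5-C4 joins the oxide oxygen to the methylene carbon. No bond breaks as drawn. N9-C4 drops to a single bond, and C1-N3, triple in the nitrile oxide, is drawn double in the product. The one group that differs stands on C1: the hydrogen member carries a hydrogen atom there, the chloro member a chloro group. This group lies directly on a reacting atom, one end of the new C1-N9 bond. Each product is a neutral ring of five atoms, running N9, C1, N3, O5, C4 and back to N9. The trifluoromethyl group stays on N9, outside the ring, and C1 keeps its group.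

Each structure is the one optimised at B3LYP-D3(BJ)/def2-SVP, whatever the level of its energy; a gap is called only where it is larger than 1.0 kcal/mol; the numbers compared are electronic energies in the gas phase; the two barriers have one kind of zero: the separated molecules. The barriers at B3LYP-D3(BJ)/def2-SVP are 8.7 kcal/mol for the hydrogen member and 3.6 kcal/mol for the chloro member; the chloro member's is the lower by 5.1 kcal/mol. The hydrogen member's barrier stands at 11.9 kcal/mol and the chloro member's at 7.0 kcal/mol at ωB97M-V/def2-TZVP; the gap is 4.9 kcal/mol, and the lower barrier is the chloro member's. The hydrogen member's barrier moves by +3.2 kcal/mol from B3LYP-D3(BJ)/def2-SVP to ωB97M-V/def2-TZVP, the chloro member's by +3.4 kcal/mol; the gap, the chloro member's barrier less the hydrogen member's, goes from -5.1 kcal/mol to -4.9 kcal/mol: a move of 0.2 kcal/mol. Taking the counted pairs of the class together, 70 pairs of 61 reactions, 4.0 kcal/mol is the median size of a barrier's move and 0.6 kcal/mol that of a gap's; eight of ten gaps move by 1.0 kcal/mol or less; among the 59 pairs with a called gap at B3LYP-D3(BJ)/def2-SVP the order is the same at ωB97M-V/def2-TZVP for 45, the other way round for 1 and too close to call for 13; this pair is among those counted. Turning to a further pair of the class, the gap at B3LYP-D3(BJ)/def2-SVP stands for the gap at ωB97M-V/def2-TZVP, give or take 1.0 kcal/mol in eight cases of ten; the barriers themselves move at least twice as far: 4.0 kcal/mol in the median against 0.6 kcal/mol; these numbers leave aside how near either level comes to the truth. The gap of this pair moves by 0.2 kcal/mol, which lies within the 1.0 kcal/mol of eight in ten; the pair's order holds: the chloro member has the lower barrier at B3LYP-D3(BJ)/def2-SVP and at ωB97M-V/def2-TZVP.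

How often such an estimate holds was counted on some computed cases of the class; for further cases it may hold less often.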